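The forecaster saw `C1CC(=O)C2[C@H](C(C#N)=C(N)N(C=2C1)c1cccnc1)c1[c:5](n(-c2ccc(cc2)Cl)nc1C)[Cl:4].[NH2:8]CCC>>CCC[NH2+:8][c:5]1n(nc(c1[C@@H]1C2C(=O)CCCC=2N(C(=C1C#N)N)c1cccnc1)C)-c1ccc(Cl)cc1.[Cl-:4]` and reasoned that the main cost of the step should be a full separation of charge. As drawn, the step is an attack by a neutral amine at a chlorine-bearing heteroaryl carbon. Two things can be read off the drawing: C5-N8 forms and C5-Cl4 breaks, and the product side carries a positive nitrogen and a chloride anion.

What has to be known about C5 as a target? The forecaster judged the pyrazole a poor electrophile with no nitro-type activating group. It reasoned that the ring nitrogen bearing the chlorophenyl group should give C5 only some activation. The forecaster thought the ketone and the cyano group too remote to help. The methyl group was thought to give no real help either.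

What, then, should the saddle point look like? The forecaster expected a single saddle point with a nearly tetrahedral C5, since a charged addition intermediate should be unstable. It expected that saddle point to be late, with chloride departure dominating. The forecaster expected relief from the mutual attraction of the developing charges and from a weak contact between an ammonium hydrogen and the leaving chloride. That relief should take only something off the barrier. The forecaster expected a stretched C5-Cl4 and a fairly well formed C5-N8.

Now the calculation has to answer. OrbMol v2 (a neural network potential) produced the structures and energies. Numbers mean gas-phase electronic energy, counted from the complex of the two partners, except where stated.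

How high is the climb? The computation yields a 34.6 kcal/mol barrier. The blind forecast of 42.0 kcal/mol for the barrier lay 7.4 kcal/mol too high. One initial conformer lies behind the barrier.

And what separates the two sides in energy? The step has a -11.8 kcal/mol reaction energy, between the two end minima, where the products remain together as an ion pair.

Where does the charge lie at the transition state? Bond orders (Wiberg) and charges are those of GFN2-xTB. The substrate has taken up charge at the saddle point, and the propylamine has given up charge at the transition state.

Next comes the new bond. What does C5-N8 measure against? The computed structures have C5-N8 measuring 1.44 Å at the path's end. Beside it stands a C5-N8 distance of 1.84 Å at the transition state, with a bond order of 0.44 for C5-N8. The forecast of 1.70 Å for C5-N8 ended up 0.14 Å too short.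

What remains is the bond to chlorine, and the same two questions apply. The optimised reactant side has a C5-Cl4 separation of 1.71 Å at the start of the path. Set next to it are a C5-Cl4 distance of 1.88 Å at the transition state and a bond order of 0.81 for C5-Cl4. The guess of 2.30 Å for C5-Cl4 was 0.42 Å too long. The saddle point thus lies earlier than forecast, and the guess that chloride departure would dominate did not hold. The potential stands in for ωB97M-V in def2-TZVPD. One shift fitted to DFT on like steps lowered the energy of the saddle point by three tenths of a kcal/mol.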